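Let us put the two reactions side by side on the board and read what is drawn. The hydroxy member is `C=[C:4]([CH:9]=O)/[C:1](O)=[CH:2]\C>>C=[C:4]=[C:1](O)[C@@H:2](C)[CH:9]=O`, and the amino member is `C=[C:4]([CH:9]=O)/[C:1](N)=[CH:2]\C>>C=[C:4]=[C:1](N)[CH:2](C)[CH:9]=O`. In both reactants the formyl carbon C9 hangs on C4, C4 is bonded to C1, and C1 is doubly bonded to C2, which carries a methyl group. In the products C9 sits on C2. Between the two pictures C4-C9 breaks and C9-C2 forms, C1-C2 drops to a single bond and C1-C4 rises to a double bond. The four reacting atoms make a ring of four at the saddle point. The one group that varies, hydroxy or amino, stands on C1. That atom gains and gives up no partner itself, but it is the neighbour of both C4 and C2, the two carbons between which the formyl group changes hands.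

What would one say from the structures alone? The forecaster reasoned, mistakenly, that the lone pair on the heteroatom pushes through the carbon frame into the carbonyl group in the reactant; in fact the carbonyl group is cross-conjugated, and the lone pair pushes only onto C2. It reasoned that the amino group, as the stronger donor, would stabilise its reactant more than the hydroxy group does. At the transition state the forecaster pictured an allyl-like fragment with its frontier density on the two termini, so that a donor on the middle carbon should help little there. The amino member was therefore expected to give up more conjugation on the climb, and the hydroxy member was expected to have the lower barrier by a clear margin.

Now we need energies, and the convention comes with them: energies are given in electronic energy at B3LYP-D3/TZVP in the gas phase, unless something else is named, and a barrier is counted from the reactant as the data set optimised it on its own. The energies are the RGD1 data set's own, at B3LYP-D3/TZVP; the set assigned each saddle point to its reaction with a trained classifier and reports no path followed from any of them at a DFT level; bond orders and charges are ours, at B3LYP-D3(BJ)/def2-SVP on the data set's geometries. For the two climbs the calculation gives that the barrier in electronic energy at B3LYP-D3/TZVP in the gas phase (above the reactant as the data set optimised it on its own) of the hydroxy member lies 6.8 kcal/mol above that of the amino member. On which member lies below: the blind forecast that the hydroxy member would have the lower barrier does not hold: the barrier in electronic energy at B3LYP-D3/TZVP in the gas phase (above the reactant as the data set optimised it on its own) for the hydroxy member, 62.7 kcal/mol, is higher than that for the amino member, 55.9 kcal/mol. On the size of the gap: the blind forecast of 2.5 kcal/mol for the gap by which the hydroxy member would lie below the other, both barriers taken in electronic energy at B3LYP-D3/TZVP in the gas phase (above the reactant as the data set optimised it on its own), came out 9.3 kcal/mol too large.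

Next we look at each saddle point. The bond we ask about at once is the new one, to the carbon next to the varied group: C9-C2 at the transition state of the hydroxy member, 1.79 Å, is longer than that bond at the transition state of the amino member, 1.74 Å. Then the bond that is given up on the other side of C1: C4-C9 at the transition state of the hydroxy member, 1.77 Å, is longer than that bond at the transition state of the amino member, 1.73 Å. Within each member we compare the two bonds, and for that charges are IAO charges and bond orders are Wiberg bond orders in the IAO basis, at B3LYP-D3(BJ)/def2-SVP on the data set's geometries. In the calculation at the transition state of the hydroxy member, C9-C2 is further along than C4-C9, and at the transition state of the amino member, C9-C2 is further along than C4-C9. On where the saddle points stand: the transition state is central in both members. For the charges, the calculation puts -0.22 e on C2 at the transition state of the hydroxy member and -0.20 e on C2 at the transition state of the amino member. On the other reacting carbons, the two members are about the same in the charge on C9 and the charge on C4, all at the transition state. What remains is the product side of the two steps, where the calculation gives that the reaction energy in electronic energy at B3LYP-D3/TZVP in the gas phase (between the molecules of the two sides, each as the data set optimised it on its own) for the amino member, 15.1 kcal/mol, is higher than that for the hydroxy member, 13.6 kcal/mol.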